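Look at the step on the board today, and read it from left to right: `Fc1ccc([N:2]=[N+:3]=[N-:8])cc1.O=[N+]([O-])[C:1]1=[CH:4]CCC1>>O=[N+]([O-])[C@:1]12CCC[C@H:4]1[N:2](c1ccc(F)cc1)[N:3]=[N:8]2`. The forecaster thought at once that both new bonds would form in a single transition state. As drawn, from left to right, this step is a 1,3-dipolar cycloaddition of an azide to an alkene. Partner A is `[N-:8]=[N+:3]=[N:2]c1ccc(F)cc1`, which bears N2, N3 and N8, and partner B is `O=[N+]([O-])[C:1]1=[CH:4]CCC1`, which bears C1 and C4.

Now do what anyone can do with a drawing. What do you see? N2 carries the fluorophenyl ring, and N8 is the terminal atom of the azide chain. C1 carries the nitro group and C4 carries a hydrogen, and a double bond joins them. That double bond lies in a ring of five carbons. The labels tell you which bonds must form: N2-C4 forms, and N8-C1 forms.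

What would you have guessed about those two bonds? The forecaster reasoned that the nitro group would polarize the double bond and make C4 the more electrophilic carbon. It reasoned that C1 should be harder to reach, since the nitro group would stand on that carbon and the carbon would end up quaternary. The forecaster expected an uneven transition state, with N2-C4 the shorter forming bond and N8-C1 the longer one.

How high should the climb be? The forecaster argued that the azide would have to bend and that bringing two molecules together would cost free energy. It reasoned that the nitro group would lower the empty orbital of the alkene and work against that cost. It judged that the transition state would sit midway along the path, neither early nor late.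

Now open the calculation. The saddle point on this path has a single imaginary frequency of 377i cm-1. Begin with the nitrogen that carries the aryl ring: the optimised structure has N2-C4 measuring 2.11 Å at the transition state. The forecast of 2.15 Å for N2-C4 is 0.04 Å longer than the calculated value and counts as a hit. Turn to the carbon with the nitro group, where you find N8-C1 measuring 2.19 Å. The forecast of 2.40 Å for N8-C1 is 0.21 Å longer than the calculated value. For scale, compare N2-C4 measuring 1.47 Å at the product end of the path and N8-C1 measuring 1.48 Å.

Distance is one yardstick, and here is a second. By bond order is meant the Wiberg bond order in the IAO basis, by charge the IAO charge, at B3LYP-D3(BJ)/def2-SVP. The bond order of N2-C4 at the transition state, 0.34, and that of N8-C1, 0.31, are about the same. Among the bonds that the partners bring along, you find C4-C1 with a bond order of 1.44 at the transition state and N8-N3 with a bond order of 2.13. How far have the forming bonds come? N2-C4 has covered 36% of the way to its product bond order, and N8-C1 has covered 32% of the way to its product bond order. In the motion across the saddle, N2-C4 makes up 41% of the stretching of the two forming bonds in the imaginary mode, and N8-C1 makes up 59% of the stretching of the two forming bonds in the imaginary mode. What of the path as a whole? The path has a single stage, and along the path N2-C4 and N8-C1 change together. On average the two forming bonds stand at 34% of their change in bond order at the transition state. The blind forecast that the transition state would be central does not hold: the transition state is early.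

Now to the energy, the last question on your list. The level is ωB97X-D/def2-TZVP//B3LYP-D3(BJ)/def2-SVP in the gas phase, the energies are given in free energy (low modes after Grimme, 1 M) and a barrier is counted from the separated molecules, unless something else is named. Where does the step end up? The calculation arrives at a reaction energy that comes to -12.9 kcal/mol between the separate, relaxed molecules of the two sides, in free energy (low modes after Grimme, 1 M) at ωB97X-D/def2-TZVP//B3LYP-D3(BJ)/def2-SVP in the gas phase. Does the medium move the barrier? At B3LYP-D3(BJ)/def2-SVP, in electronic energy, the SMD (solvation model based on density) continuum model of toluene in place of the gas phase moves the barrier, counted from the separated molecules, by 0.1 kcal/mol: the two values count as about the same. At B3LYP-D3(BJ)/def2-SVP, in electronic energy, the SMD (solvation model based on density) continuum model of acetonitrile in place of the gas phase moves the barrier, counted from the separated molecules, by 0.6 kcal/mol: the two values count as about the same. How high, then, is the climb? The barrier in free energy (low modes after Grimme, 1 M) above the separated molecules in the gas phase, always with the saddle point and the minima on both sides as optimised at B3LYP-D3(BJ)/def2-SVP, comes to 23.0 kcal/mol at B3LYP-D3(BJ)/def2-SVP, 26.4 kcal/mol at M06-2X/6-31G(d), 22.9 kcal/mol at PBE0-D3(BJ)/def2-SVP, 27.5 kcal/mol at ωB97X-D/6-311+G(d,p) and 31.2 kcal/mol at ωB97X-D/def2-TZVP. The blind forecast of 27.0 kcal/mol for the barrier in free energy (low modes after Grimme, 1 M) above the separated molecules at ωB97X-D/def2-TZVP//B3LYP-D3(BJ)/def2-SVP in the gas phase lies 4.2 kcal/mol under the calculated value.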